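The forecaster could see the structures, which bonds change, the level and the medium; it could see no length, no energy and no other number of the calculation. The reaction as drawn is `O=[N+]([O-])c1cccc([C:8](/[CH:6]=[CH:4]\[CH3:1])=[O:3])c1>>O=[N+]([O-])c1cccc(/[C:8](=[CH:6]/[CH:4]=[CH2:1])[OH:3])c1`.

On the left, C4 and C6 share a double bond. The methyl carbon C1 stands on C4, and the carbonyl carbon C8 stands on C6, with O3 doubly bonded to C8. C8 also carries a benzene ring with a nitro group. The methyl group and the carbonyl group lie cis across that double bond. On the right, the former H1 stands on O3: H1-O3 forms and H1-C1 breaks. C1-C4 and C6-C8 each rise to a double bond, and C4-C6 and C8-O3 each drop to a single bond.

The step drawn here, read from left to right, is a [1,5] sigmatropic shift of hydrogen from a methyl group, cis to the carbonyl group, to the oxygen of an enone or enal, giving a dienol.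

What would the step cost? The forecaster reasoned that the cost would lie in a carbon-hydrogen bond largely broken at the transition state. It argued that the hydrogen would be held there in a bent and partly bonded arrangement. It expected the nitro-substituted ring on C8 to trim that cost somewhat without changing the character of the step. The forecaster concluded with one figure for the barrier.

Where on the path should the transition state stand? The forecaster judged that the dienol would lie above the enone in enthalpy. It reasoned that the strong carbon-oxygen double bond would be traded for a weaker carbon-carbon double bond plus a hydroxyl group. It concluded that an uphill step would place the transition state toward the product side, and that the transition state would be late. The forecaster pictured H1-C1 stretched well beyond its halfway point and H1-O3 already fairly short. The forecaster guessed a distance for each of these two bonds.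

Now the calculation, and the height of the climb from the enone. Unless something else is named, barriers are counted from the reactant at its lowest located minimum and given in enthalpy, in the gas phase, at ωB97M-V/def2-TZVP//B3LYP-D3(BJ)/def2-SVP. Level after level on the same structures (the saddle point and the minima on both sides, from B3LYP-D3(BJ)/def2-SVP), the barrier in enthalpy above the reactant at its lowest located minimum in the gas phase reads 23.9 kcal/mol at B3LYP-D3(BJ)/def2-SVP, 26.3 kcal/mol at M06-2X/6-311+G(d,p), 22.3 kcal/mol at PBE0-D3(BJ)/def2-SVP, 27.1 kcal/mol at ωB97X-D/def2-TZVP and 26.8 kcal/mol at ωB97M-V/def2-TZVP. The blind forecast of 38.0 kcal/mol for the barrier in enthalpy above the reactant at its lowest located minimum at ωB97M-V/def2-TZVP//B3LYP-D3(BJ)/def2-SVP in the gas phase came out 11.2 kcal/mol too high.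

What of the far end of the step? The dienol comes with a reaction energy of 9.5 kcal/mol between the reactant and the product, each at its lowest located minimum, in enthalpy at ωB97M-V/def2-TZVP//B3LYP-D3(BJ)/def2-SVP in the gas phase.

Does a surrounding medium change the height of the climb? The calculation tries two solvents, each in two continuum models. Going from the gas phase to a conductor-like polarizable continuum model of toluene at B3LYP-D3(BJ)/def2-SVP, in electronic energy, moves the barrier, counted from the reactant at its lowest located minimum, by 0.5 kcal/mol: the two values count as about the same. Going from the gas phase to the SMD (solvation model based on density) continuum model of toluene at B3LYP-D3(BJ)/def2-SVP, in electronic energy, moves the barrier, counted from the reactant at its lowest located minimum, by 0.5 kcal/mol: the two values count as about the same. Next comes the second solvent. Going from the gas phase to a conductor-like polarizable continuum model of acetonitrile at B3LYP-D3(BJ)/def2-SVP, in electronic energy, moves the barrier, counted from the reactant at its lowest located minimum, by 1.0 kcal/mol: the two values count as about the same. Going from the gas phase to the SMD (solvation model based on density) continuum model of acetonitrile at B3LYP-D3(BJ)/def2-SVP, in electronic energy, moves the barrier, counted from the reactant at its lowest located minimum, by 0.9 kcal/mol: the two values count as about the same.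

The hydrogen itself is next. The path begins with H1-C1 measuring 1.10 Å at the reactant end of the path. The saddle point shows H1-C1 measuring 1.39 Å at the transition state. The forecast of 1.38 Å for H1-C1 came out 0.01 Å too short, which counts as a hit.

The oxygen side is best read from the other end of the path, which has H1-O3 measuring 0.97 Å at the product end of the path. Then comes H1-O3 measuring 1.25 Å at the transition state. The forecast of 1.27 Å for H1-O3 came out 0.02 Å too long, which counts as a hit.

What do the atoms of the moving bonds carry? The charges are IAO charges and the bond orders are of Wiberg's kind, in the IAO basis, at B3LYP-D3(BJ)/def2-SVP. The migrating atom carries a charge of 0.16 e on H1 at the reactant end of the path, and then a charge of 0.27 e on H1 at the transition state. The carbon it departs from carries a charge of -0.40 e on C1 at the reactant end of the path, and then a charge of -0.45 e on C1 at the transition state. Its new partner carries a charge of -0.43 e on O3 at the reactant end of the path, and then a charge of -0.44 e on O3 at the transition state.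

How far have the bonds come at the saddle point? The two bonds to the migrating atom show H1-C1 with a bond order of 0.43 and H1-O3 with a bond order of 0.42. Along the carbon chain stand C1-C4 with a bond order of 1.39 and C6-C8 with a bond order of 1.34. Beside them stand C4-C6 with a bond order of 1.43 and C8-O3 with a bond order of 1.39. H1-C1 has covered 55% of the way to its product bond order, and H1-O3 has covered 50% of the way to its product bond order. At the transition state, H1-C1 and H1-O3 are about equally far along. The path runs in one stage. On average the two forming and breaking bonds stand at 53% of their change in bond order at the transition state. On its place along the path, the blind forecast that the transition state would be late does not hold: this is a central transition state.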